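`C[C:8](=O)[NH:4][C:7](C)(N)[NH2:1]`

Let us draw the ring on the board: N1, C7, N4 and C8, four atoms, and every bond that changes lies among them. The reactant is `C[C:8](=O)[NH:4][C:7](C)(N)[NH2:1]`. C7 carries a methyl group, two amino groups, one of them N1, and the amide nitrogen N4. N4 in turn is bonded to the acetyl carbon C8. Three sides of our ring are bonds in the drawing: N1-C7, C7-N4 and C8-N4. The fourth side, C8-N1, is open.

Now the products: `[H]/[N:4]=[C:7](/C)N` and `C[C:8](=O)[NH2:1]`. Reading one drawing against the other, C8-N1 forms. C8-N4 breaks. N1-C7 breaks. C7-N4 rises to a double bond. The acetyl group passes from one nitrogen to the other, and the molecule comes apart into an amidine and acetamide.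

What do we want to know? How high is the barrier for this four-membered exchange? Where on the path does the transition state lie? Does N1 let go of C7 while it takes hold of C8, or does one event wait for the other?

Two conventions, so that we all read the numbers alike. On bonding, bond orders are Wiberg bond orders in the IAO basis and charges are IAO charges. On energies, unless something else is named, an energy here is an electronic energy at B3LYP-D3(BJ)/def2-SVP in the gas phase, and a barrier is counted from the minimum at the reactant end of the path.

We walk from the reactant end. The thing to watch is the open side of the ring, the distance from N1 to the acetyl carbon, and beside it the two bonds that have to go. In the calculation, 25% into the stretch of the path in which the bonds change, the electronic energy at B3LYP-D3(BJ)/def2-SVP in the gas phase stands at 27.7 kcal/mol above the minimum at the reactant end of the path; C8-N1 is 2.22 Å long (bond order 0.09), C8-N4 is 1.45 Å long (1.00), N1-C7 is 1.51 Å long (0.94).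

Next we ask for the top of the path. On its location, the transition state lies at 57% of the stretch of the path in which the bonds change. The climb to it comes out as a barrier in electronic energy above the minimum at the reactant end of the path at B3LYP-D3(BJ)/def2-SVP in the gas phase that comes to 56.0 kcal/mol. A single-point energy on the same geometries yields a barrier in electronic energy above the minimum at the reactant end of the path at ωB97M-V/def2-TZVP//B3LYP-D3(BJ)/def2-SVP in the gas phase that comes to 57.9 kcal/mol.

Now the question of N1, which sits at the corner shared by the new bond and one of the old ones. The computed bond orders say that along the path C8-N1 and N1-C7 change together. For the other old bond of the ring we only place its mark: C8-N4 is half changed at 65% of the stretch of the path in which the bonds change.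

That leaves the product end. Here we look at the same three sides again, and at whether the two fragments still hold on to each other across the ring. Close to the end of the stretch, 97% into the stretch of the path in which the bonds change, the electronic energy at B3LYP-D3(BJ)/def2-SVP in the gas phase stands at 23.4 kcal/mol above the minimum at the reactant end of the path; C8-N1 is 1.41 Å long (bond order 1.09), C8-N4 is 2.27 Å long (0.10), N1-C7 is 2.59 Å long (0.01).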